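Notes to self on the enamine step. The forecaster could see the drawn reaction and the list of bonds that change, and it could see no computed number.

The reaction as drawn: `n1c(c([CH:11]=[O:4])cc2c1cccc2)Sc1ccccc1.[C:6]1(=[CH:1]CCCC1)[N:7]1[C@@H](CCC1)[C:9](=O)[OH:5]>>[N+:7]1(/[C@@H](CCC1)[C:9](=O)[O-:5])=[C:6]1\[C@H:1]([C@H:11](c2c(nc3ccccc3c2)Sc2ccccc2)[OH:4])CCCC1`.

What happens here is an addition of a proline enamine to an aldehyde.

Reading the structures: in the reactants, N7 of the proline ring is bonded to C6, and C6 and C1 share a double bond in a six-membered ring. H5 is on O5 of the carboxylic acid. C11 is the aldehyde carbon, double-bonded to O4, and it stands on a quinoline ring that also carries a phenylthio group. In the product, C11-C1 is a new bond and the former H5 is on O4. N7 carries a formal plus charge and is double-bonded to C6, the C6-C1 and O4-C11 double bonds have become single, and the carboxylate carries a formal minus charge. Two bonds form, C11-C1 and O4-H5, and one breaks, H5-O5.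

The forecaster pictured one compact cyclic arrangement, with C1 attacking C11 and O5 handing H5 to O4. The forecaster reasoned that this internal acid catalysis should hold the barrier down. It thought that charge separation should be costly in the gas phase, since the product carries both a plus and a minus charge. The forecaster assumed the partners to be associated beforehand, so that the entropy penalty should be small. It reasoned that a tightening ring and lost soft modes should add a little.

For the proton, the forecaster reasoned that an alkoxide would be far more basic than a carboxylate, so that negative charge gathering on O4 should draw H5 strongly towards it. It expected H5 near the middle of the gap between O4 and O5 at the transition state. It expected H5 slightly nearer O5, since the carbonyl oxygen should fall short of a full alkoxide.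

Now the calculation.

The energies and structures come from the neural network potential OrbMol v2. For later reference, the scale is gas-phase free energy (low modes after Grimme, at 298 K and 1 atm), from the complex of the two partners.

Comparing reactant and product gives a reaction energy that comes to 4.8 kcal/mol from the first minimum to the last. The step itself costs a barrier that comes to 13.2 kcal/mol. The blind forecast of 13.0 kcal/mol for the barrier came out 0.2 kcal/mol too low. The start is one located arrangement of the partners, in one conformer, which need not be the lowest.

On to the bonds. GFN2-xTB supplied the Wiberg bond orders. The carbon framework at the saddle point has C11-C1 with a bond order of 0.46 in the transition structure, beside C6-C1 with a bond order of 1.29 and N7-C6 with a bond order of 1.40. The two carbon-oxygen bonds show O4-C11 with a bond order of 1.38 and O5-C9 with a bond order of 1.25. Around the proton there are H5-O5 with a bond order of 0.63 and O4-H5 with a bond order of 0.20.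

Geometry next. For the carbon-carbon bond, the optimised structures have a C11-C1 length of 1.94 Å in the transition state and C11-C1 measuring 1.59 Å at the path's end. The acid in the reactant has H5-O5 of length 0.98 Å at the path's reactant end. The saddle point has H5-O5 measuring 1.06 Å at the saddle. The guess of 1.18 Å for H5-O5 lay 0.12 Å too long. On the receiving oxygen, the product has an O4-H5 distance of 1.00 Å at the product end. The saddle point gives an O4-H5 length of 1.43 Å at the saddle point. The guess of 1.25 Å for O4-H5 ended up 0.18 Å too short. The potential was built to copy ωB97M-V/def2-TZVPD. The energy of the saddle point was lowered by three tenths of a kcal/mol, a correction fitted to DFT on steps of this kind.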